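`C/[CH:1]=[CH:2]\N.O=[CH:6][NH:9]O`

The bonds to be made and broken at C1, C2, C6 and N9 can be read from the labels of `C/[CH:1]=[CH:2]\N.O=[CH:6][NH:9]O>>C[C@H:1]([C@H:2](N)[CH:6]=O)[NH:9]O`. A carbon-carbon bond forms, a carbon-nitrogen bond forms, a carbon-nitrogen bond breaks and a carbon-carbon double bond becomes a single bond: this pattern the step shares with the other members of its class, steps that start from two molecules, all from a public data set, all recomputed alike. The sorting looks at the changing bonds and at which of them share an atom, at nothing beyond in the molecules; the members hold up to 10 non-hydrogen atoms. In this case C2-C6 forms, C1-N9 forms, N9-C6 breaks and C2-C1 drops to a single bond. One molecule is an aminopropene: C1 carries a methyl group and one hydrogen, C2 carries an amino group and one hydrogen, and these two carbons share the double bond. The methyl group on C1 and the amino group on C2 are drawn on the same side of that double bond. The other molecule is a formamide with a hydroxyl group on its nitrogen: C6 carries one hydrogen and a doubly bonded oxygen, and N9 carries one hydrogen and the hydroxyl group. At the saddle point the reacting atoms C1, C2, C6 and N9 form a ring of four atoms. In the product, an open chain, C1 bears the methyl group, one hydrogen and the hydroxyamino nitrogen N9, and C2 bears the amino group, one hydrogen and the formyl carbon C6; C1 and C2 are both stereocentres as drawn. Counted from the separated molecules: electronic energies, gas phase, geometries from B3LYP-D3(BJ)/def2-SVP throughout. This step's barrier is 48.2 kcal/mol at B3LYP-D3(BJ)/def2-SVP and 52.0 kcal/mol at ωB97M-V/def2-TZVP: it moves by +3.8 kcal/mol. Its class, 217 steps computed alike, has a median of +3.7 kcal/mol for that change, with eight of ten from +2.1 kcal/mol to +5.5 kcal/mol: this step lies inside that span. Take the barrier at B3LYP-D3(BJ)/def2-SVP of a next step computed alike and add the median of its class; the barrier at ωB97M-V/def2-TZVP should lie within 1.8 kcal/mol of that: in the class itself that held for eight of ten or more of the steps. With nothing added this step's barriers at B3LYP-D3(BJ)/def2-SVP and at ωB97M-V/def2-TZVP lie 3.8 kcal/mol apart; the sum with the median, 51.9 kcal/mol, is 0.1 kcal/mol off, within the allowance. This step is one of the 217 steps counted.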